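Which bonds does the step `N[CH:6]=[O:4].CN(C)[CH:7]([CH3:9])[CH3:1]>>CN(C)[CH:7]=[CH2:1].N[CH:6]([OH:4])[CH3:9]` make and which does it break? C6-C9 and O4-H1 have to be made, and C9-C7 and H1-C1 have to be broken. In this step a carbon-carbon bond forms, a hydrogen-oxygen bond forms, a carbon-carbon bond breaks, a carbon-hydrogen bond breaks, a carbon-carbon single bond becomes a double bond and a carbon-oxygen double bond becomes a single bond; the steps of its class, steps that start from two molecules, taken from a public data set and computed anew, all share this pattern of bonds between the same elements. Of a structure only the changing bonds, and which of them have an atom in common, decide on membership; 10 non-hydrogen atoms is the largest member's size.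

One molecule is formamide, `N[CH:6]=[O:4]`: C6 bears an amino group and one hydrogen and is doubly bonded to O4, which bears nothing further. The other is the tertiary amine `[CH3:9][CH:7]([CH3:1])N(C)C`: its nitrogen bears two methyl groups and C7, and C7 bears one hydrogen and two further methyl carbons, C9 and C1. H1 is one of the three hydrogens on C1. C9 carries three hydrogens and is the atom that C6 and C7 share in the bonds made and broken, and H1 is the atom that C1 and O4 share. At the saddle point the reacting atoms C6, O4, H1, C1, C7 and C9 form a ring of six atoms. C7-C1 rises to a double bond and C6-O4 drops to a single bond. The products are `[CH2:1]=[CH:7]N(C)C`, whose C7 bears the dimethylamino group and one hydrogen and whose C1 bears two hydrogens, and `[CH3:9][CH:6](N)[OH:4]`, whose C6 now bears the amino group, one hydrogen, the methyl group of C9 and the hydroxyl group of O4 and the former H1.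

Measured from the separated molecules, the two barriers share one level, B3LYP-D3(BJ)/def2-SVP in the gas phase, which also gave geometries and harmonic frequencies; in this class two molecules meet at the saddle point. A barrier with zero-point energy is the electronic barrier plus the change in the energy that vibrations retain at absolute zero. The electronic barrier of this step, 72.8 kcal/mol, becomes 71.9 kcal/mol with zero-point energy: the correction amounts to -0.9 kcal/mol. 48 steps counted for the class: a median correction of -2.1 kcal/mol, four in five between -3.6 kcal/mol and -0.9 kcal/mol; this step's correction lies at the upper end of that range. Taking 2.1 kcal/mol off the electronic barrier of each of these steps gave the one with zero-point energy to within 1.5 kcal/mol in at least four cases in five: the margin to keep. Checked on this step itself: 70.7 kcal/mol from the rule, 71.9 kcal/mol from the calculation, a distance of 1.2 kcal/mol, inside the margin.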